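In `O=[c:2]1[o:9][n:4][c:6](-[c:1]2ccc(-c3c(F)c(F)c(F)c(F)c3F)nc2)[o:3]1>>O=[C:2]=[O:9].Fc1c(F)c(F)c(-c2cc[c:1]([N:4]=[C:6]=[O:3])cn2)c(F)c1F` one bond has to be made, C1-N4, and three have to be broken, C1-C6, N4-O9 and C2-O3. C6-O3 and O9-C2 each rise to a double bond in the same step.

Start with the left side of the arrow. The reactant is a dioxazolone, a five-membered ring that runs C2, O9, N4, C6, O3 and back to C2. C2 is the carbonyl carbon, with its oxygen outside the ring and with O9 and O3 on either side of it. N4 is bound to O9 on one side and to C6 on the other. C6 is the ring carbon that carries the aryl group, through C1 of a six-membered ring with one nitrogen. That aryl ring has a pentafluorophenyl group on the carbon next to its nitrogen, para to C1.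

Now read the right side. Carbon dioxide is made of C2, O9 and the carbonyl oxygen. O3 has to come off C2 and O9 has to come off N4. The ring opens at two places, N4-O9 and C2-O3, and the part that remains is N4, C6 and O3. Those three atoms make up the isocyanate group, with N4 bound to C6 and C6 bound to O3. But the isocyanate nitrogen carries the aryl ring, and in the reactant the aryl ring was bound to C6. The aryl group has to change its point of attachment: C1-C6 breaks, C1-N4 forms, and C1 ends up on N4, the neighbouring ring atom. Count the atoms and nothing is lost: the reactant splits into two neutral molecules, carbon dioxide and the aryl isocyanate. The isocyanate keeps the aryl ring and the pentafluorophenyl group as drawn.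

No structure was relaxed in a solvent: each number there rests on single points at the gas-phase geometries and is set against the gas phase; energies are electronic, at B3LYP-D3(BJ)/def2-SVP, the barrier counted from the minimum at the reactant end of the path; 0.5 kcal/mol or less counts as about the same. For this step the calculation finds a barrier of 42.3 kcal/mol in the gas phase. The conductor-like model raises the barrier by 0.2 kcal/mol in acetonitrile and raises it by 0.1 kcal/mol in toluene: both count as about the same as in the gas phase. SMD raises the barrier by 0.1 kcal/mol in acetonitrile and raises it by 0.2 kcal/mol in toluene: both count as about the same as in the gas phase. The pentafluorophenyl group stays on its ring carbon on both sides of the arrow. For each solvent the two continuum models, the conductor-like one and SMD, give barriers within 0.5 kcal/mol of each other. The charges are IAO charges. The labelled atoms are C1 of the aryl ring and the five atoms of the dioxazolone ring, C2, O3, N4, C6 and O9, and at them C1-N4 forms, C1-C6, N4-O9 and C2-O3 break, and C6-O3 and O9-C2 rise to double bonds. The labelled atoms bear 0.36 e more charge, whatever its sign, at the transition state than at the reactant end of the path. Take 100 steps computed alike whose labelled atoms bear over 0.10 e more charge, signs aside, at the transition state: acetonitrile in the conductor-like model lowers the barrier in 62 of them, leaves it about the same in 21 and raises it in 17; this step is among the 21 with about the same barrier; in SMD acetonitrile leaves this step's barrier about the same.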